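In `C[C:4](=[CH2:6])[CH:1]=[O:9].C1C[CH:3]=[CH:5]O1>>C[C:4]1=[CH:1][O:9][C@@H:3]2CCO[C@@H:5]2[CH2:6]1` two bonds have to be made, C6-C5 and O9-C3. As drawn, from left to right, this step is a hetero-Diels-Alder reaction of a heterodiene with an alkene. The heterodiene `[CH2:6]=[C:4](C)[CH:1]=[O:9]` is a chain of four atoms: the methylene end C6 is doubly bonded to C4, C4 bears a methyl group and is singly bonded to C1, and C1 carries one hydrogen and is doubly bonded to the oxygen O9. The alkene `[CH:3]1=[CH:5]OCC1` is a ring of five atoms, one of them oxygen. Its double bond joins C5, which bears the ring oxygen, to C3, which bears a ring methylene group, and each of these two carbons carries one hydrogen. C6-C5 forms between the methylene end and the oxygen-bearing carbon of the alkene, and O9-C3 forms between the heterodiene's oxygen and the other alkene carbon. C6-C4, C1-O9 and C5-C3 each drop to a single bond, and C4-C1 rises to a double bond. The product `C[C:4]1=[CH:1][O:9][C@@H:3]2CCO[C@@H:5]2[CH2:6]1` has a new six-membered ring, fused to the five-membered ring along C5-C3; in it C3 bears O9, and C5 bears C6 as well as the ring oxygen. In this class two molecules meet at the saddle point; level, geometries and harmonic frequencies: B3LYP-D3(BJ)/def2-SVP, gas phase; both barriers count from the separated molecules. No vibration is ever at rest; what all of them keep at absolute zero is the zero-point energy, and its change enters the barrier. In electronic energy the barrier is 21.2 kcal/mol, with zero-point energy 22.6 kcal/mol: this step's correction comes to +1.4 kcal/mol. 153 of this class's steps give a median correction of +1.7 kcal/mol; their middle four fifths span +1.4 kcal/mol to +2.0 kcal/mol; the step told here lies at the lower end of that range. With 1.7 kcal/mol added, the electronic barrier met the barrier with zero-point energy within 0.3 kcal/mol in at least four of five counted steps; the same serves for a further step of the class. On this step the rule predicts 22.9 kcal/mol, the calculation finds 22.6 kcal/mol, 0.3 kcal/mol away, inside the margin.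

How often such an estimate holds was counted on some computed cases of the class; for further cases it may hold less often.

On the same geometries the more reliable ωB97M-V/def2-TZVP gives this step an electronic barrier of 29.1 kcal/mol.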